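The forecaster thought first about where charge sat in the two reacting molecules. These molecules meet in the step `CC(=O)/[CH:8]=[N+:1](\C)[CH2-:7].CC(=O)N[CH:2]=[CH2:4]>>CC(=O)N[C@H:2]1[C@H:8](C(C)=O)[N:1](C)[CH2:7][CH2:4]1`. As drawn, from left to right, this step is a 1,3-dipolar cycloaddition of an azomethine ylide to an alkene. Partner A is `[CH2-:7]/[N+:1](C)=[CH:8]/C(C)=O`, which bears N1, C7 and C8, and partner B is `[CH2:4]=[CH:2]NC(C)=O`, which bears C2 and C4. As drawn, C7 bears the formal negative charge and N1 the formal positive charge, C8 carries the acetyl group, C2 carries the acetamido nitrogen and C4 is the terminal methylene carbon. Two bonds form, C8-C2 and C7-C4, and they close a five-membered ring of C2, C8, N1, C7 and C4.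

The forecaster reasoned that the acetamido nitrogen pushed electron density onto C4. It reasoned that the acetyl group drained charge from C8 and that C7 kept the bulk of the carbanion character, but that last premise is probably mistaken, since the acetyl group stabilises the carbanion at C8 and leaves C7 iminium-like. From that premise, the forecaster judged the drawn pairing of C7 with C4 and C8 with C2 a poor charge match. On that view, two electron-rich carbons would meet there, and two electron-poor carbons would meet as well. The forecaster expected a strongly uneven transition state, with a short C7-C4 distance and a long C8-C2 distance. The forecaster pictured the closure of C8-C2 as mostly a consequence of the ylide recombining. The same supposed mismatch should keep the barrier from being very low. The forecaster reasoned that the step would trade a weak ylide and a double bond for two strong new bonds. That exchange should release a great deal of energy, so the transition state should sit early on the path, with long forming bonds.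

The discussion now turns to the calculation, beginning with the energy of the step. For what comes, unless the sentence names something else, read every energy as electronic energy at ωB97M-V/def2-TZVP on geometries from B3LYP-D3(BJ)/def2-SVP in the gas phase and every barrier as measured from the separated molecules. The transition state computed for this step is the exo one; the endo one lies lower in energy. The climb to the transition state amounts to a barrier of 6.3 kcal/mol in electronic energy above the separated molecules at ωB97M-V/def2-TZVP//B3LYP-D3(BJ)/def2-SVP in the gas phase. The blind forecast of 13.0 kcal/mol for the barrier in electronic energy above the separated molecules at ωB97M-V/def2-TZVP//B3LYP-D3(BJ)/def2-SVP in the gas phase turned out 6.7 kcal/mol too high. The whole step comes to a reaction energy of -59.3 kcal/mol in electronic energy between the separate, relaxed molecules of the two sides at ωB97M-V/def2-TZVP//B3LYP-D3(BJ)/def2-SVP in the gas phase.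

The cost of reshaping the two molecules is the next matter: the electronic distortion energy of partner A at B3LYP-D3(BJ)/def2-SVP in the gas phase, 9.1 kcal/mol, is larger than that of partner B, 6.8 kcal/mol. Against that cost stands an electronic interaction energy of -14.8 kcal/mol between the two distorted partners at the transition state at B3LYP-D3(BJ)/def2-SVP in the gas phase. On the frontier orbitals, the gap from the HOMO of partner A to the LUMO of partner B at B3LYP-D3(BJ)/def2-SVP, 4.8 eV, and the gap from the HOMO of partner B to the LUMO of partner A at B3LYP-D3(BJ)/def2-SVP, 4.9 eV, are about the same.

The geometry of the saddle point remains to be examined. The optimised structure has a single imaginary frequency of 343i cm-1. Its first forming bond appears as C8-C2 measuring 2.70 Å at the transition state. The forecast of 2.55 Å for C8-C2 turned out 0.15 Å too short, which counts as a hit. The second forming bond appears as C7-C4 measuring 2.15 Å. The forecast of 2.18 Å for C7-C4 turned out 0.03 Å too long, which counts as a hit. The finished ring has C8-C2 measuring 1.55 Å at the product end of the path and C7-C4 measuring 1.55 Å.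

The remaining question is how far the bonds have come, and here bond orders are Wiberg bond orders in the IAO basis, at B3LYP-D3(BJ)/def2-SVP. The saddle point carries C8-C2 with a bond order of 0.19 at the transition state and C7-C4 with a bond order of 0.40. Along the path the bonds change in one stage. C8-C2 stands at 20% of its change in bond order at the transition state, and C7-C4 stands at 40% of its change in bond order. On average the two forming bonds stand at 30% of their change in bond order. The blind forecast that the transition state would be early holds: this is an early transition state.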